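What could the forecaster see, and what not? It saw the two drawn structures, the list of bonds that change, and the level and medium of the calculation. It saw no energy, no length and no bond order.

What do the structures say? The reactant is `C#[C:5][C:2](=O)/[C:3](N)=[N:9]\C`, an open chain in which the carbonyl carbon C2 carries the ethynyl carbon C5 and is bonded to C3. C3 bears an amino group and is double bonded to N9, which carries a methyl group. The product is `C#[C:5][C:3]1(N)[N:9](C)[C:2]1=O`, a ring of three atoms made of C2, C3 and N9. Between the two pictures C2-N9 forms, C3-C5 forms and C2-C5 breaks. The ethynyl group stands on C2 in the reactant and on C3 in the product. The reacting atoms C2, C3, C5 and N9 form a ring of four atoms at the saddle point.

How high did the forecaster think the barrier would be? The forecaster reasoned that the reactant would give up the conjugation among its carbonyl, imine, alkyne and amino groups. It thought that the small ring with its carbonyl would be costly to make. The forecaster pictured a bridged arrangement with C5 shared between C2 and C3, and it expected a linear alkynyl carbon to bridge reluctantly. Donation from the nitrogen lone pair into C2 and support from the amino group at C3 were expected to reduce the cost only slightly. The barrier should therefore be very high, the forecaster concluded.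

What did it think the transition state would look like? The forecaster reasoned that a product lying above the reactant should give a transition state that resembles the product. It expected C2-N9 to be close to its final length and only somewhat stretched. It expected C5 to be shared about evenly between C2 and C3, with a correspondingly long C3-C5 distance.

What does the saddle point look like? The calculation gives C3-C5 at 2.24 Å and C2-N9 at 1.51 Å and C2-C5 at 2.14 Å at the transition state. On the meaning of the next numbers: the bond orders are of Wiberg's kind, in the IAO basis and the charges are IAO charges, at B3LYP-D3(BJ)/def2-SVP on the data set's geometries. The calculation gives a bond order of 0.21 for C3-C5 at the transition state, a bond order of 0.78 for C2-N9 and a bond order of 0.27 for C2-C5. On how far each has changed: C3-C5 has made 20% of its change in bond order, C2-N9 has made 62% of its change in bond order, and C2-C5 has made 75% of its change in bond order. As a mean, on average the three forming and breaking bonds stand at 52% of their change in bond order.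

What are the energies? On the convention: what follows is electronic energy at B3LYP-D3/TZVP in the gas phase wherever nothing else is named, with each barrier counted from the reactant as the data set optimised it on its own. Bond orders and charges are ours, at B3LYP-D3(BJ)/def2-SVP on the geometries of the RGD1 data set; the energies are that set's own, at B3LYP-D3/TZVP; the set assigned the saddle point to this reaction with a trained classifier, and it reports no path followed from it at a DFT level. The calculation gives a 90.0 kcal/mol barrier in electronic energy at B3LYP-D3/TZVP in the gas phase (above the reactant as the data set optimised it on its own). For the two sides it gives a 27.9 kcal/mol reaction energy in electronic energy at B3LYP-D3/TZVP in the gas phase (between the molecules of the two sides, each as the data set optimised it on its own). For the back reaction it gives a reverse barrier in electronic energy at B3LYP-D3/TZVP in the gas phase (above the product as the data set optimised it on its own) that comes to 62.0 kcal/mol.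

What became of each item? On the barrier: the blind forecast of 56.0 kcal/mol for the barrier in electronic energy at B3LYP-D3/TZVP in the gas phase (above the reactant as the data set optimised it on its own) lies 34.0 kcal/mol under the calculated value. On the position of the transition state: the blind forecast that the transition state would be late does not hold: the transition state is central. On the bond to the ethynyl carbon: the blind forecast of 2.05 Å for C3-C5 at the transition state is 0.19 Å shorter than the calculated value. On the ring bond: the forecast of 1.72 Å for C2-N9 is 0.21 Å longer than the calculated value.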